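`COC(OC)[C:4](=O)[O:1]/[CH:3]=[CH:9]\[CH:6]=[N:7]\C`

N7-C4 forms and O1-C4 breaks in the reaction `COC(OC)[C:4](=O)[O:1]/[CH:3]=[CH:9]\[CH:6]=[N:7]\C>>COC(OC)[C:4](=O)[N:7](C)/[CH:6]=[CH:9]\[CH:3]=[O:1]`. As drawn, from left to right, this step is a 1,5-shift of an acyl group from oxygen to nitrogen.

The reactant is an open chain with an enol ester at one end and an imine at the other. O1 links the acyl carbon C4 to the alkene carbon C3; C3 is double-bonded to C9, C9 is singly bonded to C6, and C6 is double-bonded to N7. C4 carries the carbonyl oxygen and a dimethoxymethyl group, a carbon with two methoxy groups and one hydrogen. N7 carries a methyl group, and C3, C9 and C6 each carry one hydrogen. The product is also an open chain, with an amide at one end and an aldehyde at the other. C4 passes from O1 to N7. N7 now has three single bonds, to C4, to its methyl group and to C6, as N7-C6 drops to a single bond. C6-C9 rises to a double bond, C9-C3 drops to a single bond, and C3-O1 rises to a double bond. O1 is the aldehyde oxygen on C3.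

Both levels are run on one set of geometries, from B3LYP-D3(BJ)/def2-SVP; the comparison is of electronic energies in the gas phase; reaction energies are differences between the reactant and the product, each at its lowest located minimum. For this step the calculation gives a reaction energy of -12.1 kcal/mol at B3LYP-D3(BJ)/def2-SVP and of -10.1 kcal/mol at B3LYP-D3(BJ)/def2-TZVP; that is a shift of +2.0 kcal/mol. Among the 156 steps counted for this class, the shift has a median of +1.5 kcal/mol, eight of ten from +0.6 kcal/mol to +2.4 kcal/mol; this step is among those counted and lies inside that span. For a further step in this class, add 1.5 kcal/mol to its reaction energy at B3LYP-D3(BJ)/def2-SVP to estimate the one at B3LYP-D3(BJ)/def2-TZVP; 0.9 kcal/mol is the margin (how far that span reaches from its median); such a margin covers the move from one level to the other and says nothing of the error left at the second. This step by the rule: -12.1 kcal/mol plus 1.5 kcal/mol comes to -10.6 kcal/mol; the value computed at B3LYP-D3(BJ)/def2-TZVP is -10.1 kcal/mol; the difference, 0.5 kcal/mol, is inside the margin.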